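I have one bond to make and one to break in `COC(=O)C[S:8][O:9][CH2:3][C:6]#[C:2]C>>COC(=O)C[S@:8]([C:2](C)=[C:6]=[CH2:3])=[O:9]`: C2-S8 forms and C3-O9 breaks. As drawn, from left to right, this step is a [2,3]-sigmatropic rearrangement of a propargylic sulfenate to an allenyl sulfoxide.

I read the reactant from the left. The ester group sits on a methylene carbon, and that carbon carries S8. S8 is bonded to O9, O9 to C3, and C3 to C6. C6 is tied by a triple bond to C2, and C2 carries a methyl group. Now the product. S8 is bonded to the same methylene carbon, to O9 and to C2, so sulfur goes from two neighbours to three. C3 has become a methylene end, and O9 is gone from it. C2 keeps C6 and its methyl group and takes S8 as a third neighbour. C6 stands between C2 and C3 on both sides of the arrow and carries no substituent in either structure.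

That settles the drawn bookkeeping for the chain. C6-C3 rises to a double bond. O9-S8 rises to a double bond too. C2-C6 goes from triple to double. The ester group and the methyl group keep their own bonds as drawn. The five atoms S8, O9, C3, C6 and C2 make up the ring of the transition state.

I fix my terms now: unless something else is named, an energy here is an electronic energy at B3LYP-D3(BJ)/def2-SVP in the gas phase, and a barrier is counted from the minimum at the reactant end of the path. For the bonds, the charges are IAO charges and the bond orders are of Wiberg's kind, in the IAO basis.

The atoms to watch are C2, S8, C3 and O9. At 2% of the stretch of the path in which the bonds change the electronic energy at B3LYP-D3(BJ)/def2-SVP in the gas phase is 8.0 kcal/mol above the minimum at the reactant end of the path, with C2-S8 at 2.81 Å (bond order 0.04), C3-O9 at 1.48 Å (0.88).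

Where does the transition state lie? The transition state comes at 43% of the stretch of the path in which the bonds change.

How high is the climb to it? The calculation gives a barrier in electronic energy above the minimum at the reactant end of the path at B3LYP-D3(BJ)/def2-SVP in the gas phase that comes to 21.4 kcal/mol. Beside it stands a barrier in electronic energy above the minimum at the reactant end of the path at ωB97M-V/def2-TZVP//B3LYP-D3(BJ)/def2-SVP in the gas phase that comes to 22.7 kcal/mol.

How far have the bond changes come at that saddle point? Judged by how far the bond changes have come at the transition state, 55% on average (under 40% early, over 60% late), the transition state is central; the per cent of the stretch says where it lies on the way, which is another measure. The path has a single stage.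

I go on along the path and return to the atoms C2, S8, C3 and O9. At 49% of the stretch of the path in which the bonds change the electronic energy at B3LYP-D3(BJ)/def2-SVP in the gas phase is 21.1 kcal/mol above the minimum at the reactant end of the path, with C2-S8 at 2.26 Å (bond order 0.45), C3-O9 at 2.13 Å (0.29). At 49% of that stretch the path is not yet at its end: the energy there lies 12.8 kcal/mol above the minimum at the product end of the path. The step has a reaction energy of 8.3 kcal/mol in electronic energy between the minima at the two ends of the path at B3LYP-D3(BJ)/def2-SVP in the gas phase. The def2-SVP basis is too small for the bonds of oxidised sulfur. On the same geometries the more reliable ωB97M-V/def2-TZVP gives this step a reaction energy of -0.2 kcal/mol. By experiment this kind of rearrangement runs downhill, even where a calculation makes it uphill: in solution, propargylic sulfenates as a rule turn wholly into the allenyl sulfoxides.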